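The question is which bonds change in the step `N#Cc1ccc([C:8](=[O:6])[SiH3:4])cc1>>N#Cc1ccc([C:8][O:6][SiH3:4])cc1`, and what barrier that step carries in two kinds of calculation. Three groups sit on the reacting carbon C8 of the reactant `N#Cc1ccc([C:8](=[O:6])[SiH3:4])cc1`: the carbonyl oxygen O6, the silyl group with Si4 at its centre, and a benzene ring. C8 carries no hydrogen. O6 carries nothing beyond its double bond to C8. Si4 carries three hydrogens and its bond to C8. The benzene ring has six carbons, and a cyano group stands para to the carbonyl group. The step drawn here, read from left to right, is a 1,2-shift of silicon from carbon to oxygen in an acylsilane.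

The changes run between the labelled atoms Si4, O6 and C8. Si4-O6 forms, a new bond from silicon to the carbonyl oxygen. Si4-C8 breaks, and the silyl group is lost from the carbon that held it. C8-O6 drops to a single bond. The three hydrogens stay on Si4 as drawn, and no bond to hydrogen changes. The benzene ring, the cyano group and the link from C8 to the ring stand unchanged on both sides of the arrow. No atom is gained or lost, and neither structure carries a formal charge. The product `N#Cc1ccc([C:8][O:6][SiH3:4])cc1` has the new silicon-oxygen bond: O6 now bears C8 and Si4, and C8 bears just O6 and the benzene ring, two neighbours as drawn.

Geometries from B3LYP-D3(BJ)/def2-SVP; on them electronic energies in the gas phase, barriers from the reactant at its lowest located minimum. This step's barrier reads 35.8 kcal/mol at B3LYP-D3(BJ)/def2-SVP and 32.3 kcal/mol at B3LYP-D3(BJ)/def2-TZVP, a move by -3.5 kcal/mol. The 43 steps of its class computed alike show -3.6 kcal/mol in the median for that change, eight of ten between -3.9 kcal/mol and -3.2 kcal/mol: this step lies inside that span. A next step of this class computed alike: its barrier at B3LYP-D3(BJ)/def2-SVP plus the class's median, give or take 0.4 kcal/mol, is what to expect at B3LYP-D3(BJ)/def2-TZVP: it held in eight of ten or more of these steps. This step's own sum, 32.2 kcal/mol, misses its barrier at B3LYP-D3(BJ)/def2-TZVP by 0.1 kcal/mol: within the allowance; without the median added the miss is 3.5 kcal/mol; this step is one of the 43 steps counted.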